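`C[C:7](CC1CC1)=[O+:2][BH3-:5]`

A: C7 carries a methyl group and a cyclopropylmethyl group and is double-bonded to O2. O2 bears a formal positive charge and is bonded to B5, which bears a formal negative charge and three hydrogens, H5 among them. The step as drawn is `C[C:7](CC1CC1)=[O+:2][BH3-:5]>>C[C@H:7](CC1CC1)[O:2][BH2:5]`.

B: What kind of step is that?

A: As drawn, from left to right, this step is a hydride shift from boron to carbon in the Lewis adduct of a borane and a carbonyl compound.

B: Which bonds must change?

A: H5-C7 forms, B5-H5 breaks, and C7-O2 drops to a single bond. O2 stays joined to B5 in the drawing.

B: What would one expect from those structures alone?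

A: The forecaster reasoned that the hydride would leave an anionic boron and land on a carbon made positive by coordination at oxygen. The forecaster judged that the main price would be the geometry of the small cyclic arrangement.

B: And the energy of the whole step?

A: The forecaster argued that a strong carbon-hydrogen bond and a strong covalent boron-oxygen bond would replace a boron-hydrogen bond and a weak dative contact, and that the carbon-oxygen pi bond would be lost. The balance should favour the product side.

B: How high is the climb, then?

A: Energies are given in electronic energy at ωB97M-V/def2-TZVP//B3LYP-D3(BJ)/def2-SVP in the gas phase, unless something else is named, and a barrier is counted from the reactant at its lowest located minimum. The saddle point stands at a barrier in electronic energy above the reactant at its lowest located minimum at ωB97M-V/def2-TZVP//B3LYP-D3(BJ)/def2-SVP in the gas phase that comes to 14.4 kcal/mol.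

B: And the forecast for that climb?

A: The blind forecast of 10.0 kcal/mol for the barrier in electronic energy above the reactant at its lowest located minimum at ωB97M-V/def2-TZVP//B3LYP-D3(BJ)/def2-SVP in the gas phase came out 4.4 kcal/mol too low.

B: Where else can the count start?

A: The minimum at the reactant end of the path is a starting point of its own, and from it the calculation finds a barrier in electronic energy above the minimum at the reactant end of the path at ωB97M-V/def2-TZVP//B3LYP-D3(BJ)/def2-SVP in the gas phase that comes to 13.4 kcal/mol.

B: What do other levels give on the same geometries?

A: The barrier in electronic energy above the reactant at its lowest located minimum in the gas phase, always with the saddle point and the minima on both sides as optimised at B3LYP-D3(BJ)/def2-SVP, comes to 16.4 kcal/mol at B3LYP-D3(BJ)/def2-SVP, 14.3 kcal/mol at M06-2X/def2-TZVP, 15.9 kcal/mol at PBE0-D3(BJ)/def2-SVP, 14.8 kcal/mol at PBE0-D3(BJ)/def2-TZVP and 14.4 kcal/mol at ωB97M-V/def2-TZVP.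

B: Shift by shift?

A: In electronic energy in the gas phase, the change from B3LYP-D3(BJ)/def2-SVP to M06-2X/def2-TZVP//B3LYP-D3(BJ)/def2-SVP lowers the barrier, counted from the reactant at its lowest located minimum, by 2.1 kcal/mol. Next comes the pair with one functional and two basis sets: in electronic energy in the gas phase, the change from B3LYP-D3(BJ)/def2-SVP to PBE0-D3(BJ)/def2-SVP//B3LYP-D3(BJ)/def2-SVP moves the barrier, counted from the reactant at its lowest located minimum, by 0.5 kcal/mol, which counts as about the same, and in electronic energy in the gas phase, the change from B3LYP-D3(BJ)/def2-SVP to PBE0-D3(BJ)/def2-TZVP//B3LYP-D3(BJ)/def2-SVP lowers the barrier, counted from the reactant at its lowest located minimum, by 1.6 kcal/mol.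

B: And with a continuum around the molecule?

A: Going from the gas phase to a conductor-like polarizable continuum model of toluene at B3LYP-D3(BJ)/def2-SVP, in electronic energy, raises the barrier, counted from the reactant at its lowest located minimum, by 1.3 kcal/mol, and going from the gas phase to the SMD (solvation model based on density) continuum model of toluene at B3LYP-D3(BJ)/def2-SVP, in electronic energy, raises the barrier, counted from the reactant at its lowest located minimum, by 1.5 kcal/mol.

B: The second solvent?

A: Going from the gas phase to a conductor-like polarizable continuum model of acetonitrile at B3LYP-D3(BJ)/def2-SVP, in electronic energy, raises the barrier, counted from the reactant at its lowest located minimum, by 2.3 kcal/mol, and going from the gas phase to the SMD (solvation model based on density) continuum model of acetonitrile at B3LYP-D3(BJ)/def2-SVP, in electronic energy, raises the barrier, counted from the reactant at its lowest located minimum, by 3.0 kcal/mol.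

B: Where does the step lead?

A: The path ends with a reaction energy of -33.3 kcal/mol in electronic energy between the minima at the two ends of the path at ωB97M-V/def2-TZVP//B3LYP-D3(BJ)/def2-SVP in the gas phase. The geometry's own level has a reaction energy of -32.7 kcal/mol in electronic energy between the minima at the two ends of the path at B3LYP-D3(BJ)/def2-SVP in the gas phase. The step also shows a reaction energy of -33.1 kcal/mol in electronic energy between the separate, relaxed molecules of the two sides at ωB97M-V/def2-TZVP//B3LYP-D3(BJ)/def2-SVP in the gas phase. The blind forecast of -40.0 kcal/mol for the reaction energy in electronic energy between the separate, relaxed molecules of the two sides at ωB97M-V/def2-TZVP//B3LYP-D3(BJ)/def2-SVP in the gas phase came out 6.9 kcal/mol too low.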